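`CC(=O)/[CH:2]=[N+:3](/C)[CH2-:6].FC(F)(F)[CH:7]=[CH2:10]>>CC(=O)[C@H:2]1[N:3](C)[CH2:6][C@@H:7](C(F)(F)F)[CH2:10]1`

`C/[N+:3]([CH2-:6])=[CH:2]/[C:9](C)=[O:5].C[Se][CH:7]=[CH2:10]>>C[Se][C@@H:7]1[CH2:6][N:3](C)[C@H:2]([C:9](C)=[O:5])[CH2:10]1`

The two reactions shown share their class: either one, taken from left to right as drawn, is a 1,3-dipolar cycloaddition of an azomethine ylide to an alkene.

One group is swapped between the two structures: the trifluoromethyl member has a trifluoromethyl group on C7, and the methylseleno member has a methylseleno group on C7. On the left of each reaction stand two separate molecules. One is the azomethine ylide, drawn alike in both members: an acetyl group on C2, a methyl group on N3, a carbon-nitrogen double bond from C2 with a positive charge on N3, and a negative charge on the methylene end C6. The other is the alkene, with its terminal carbon C10 double-bonded to C7. On the right of each stands one neutral molecule with a five-membered ring that holds one nitrogen. The right-hand side has two new bonds: C2-C10 forms and C6-C7 forms. C10-C7 drops to a single bond. The carbon-nitrogen double bond of the ylide is a single bond on the right. No bond is gone outright. The swapped group sits on C7 on both sides, directly on an atom whose bonds change: on the left on an alkene carbon, on the right on a ring carbon bonded to C6 and C10.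

The four reaction energies are electronic energies, computed at B3LYP-D3(BJ)/def2-SVP; for both members the reaction energy is taken between the separate, relaxed molecules of the two sides, right-hand side less left-hand side; the same structures, those optimised in the gas phase, are used in both media; two reaction energies within 1.0 kcal/mol of each other are too close to call; otherwise the more negative one is named as the lower.

Taken in the gas phase, the reaction energy is -53.2 kcal/mol in the trifluoromethyl member's case and -50.1 kcal/mol in the methylseleno member's; the trifluoromethyl member's reaction energy is the lower of the two, by 3.1 kcal/mol.

The trifluoromethyl member's reaction energy in a conductor-like polarizable continuum model of toluene amounts to -51.3 kcal/mol, the methylseleno member's to -47.9 kcal/mol; the trifluoromethyl member's reaction energy is the lower of the two, by 3.4 kcal/mol.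

Subtracting the trifluoromethyl member's reaction energy from the methylseleno member's gives the energy of a formal exchange: the methylseleno member's reaction forwards, the trifluoromethyl member's backwards.

As the medium changes, the trifluoromethyl member's reaction energy shifts by +1.9 kcal/mol, the methylseleno member's by +2.2 kcal/mol; the difference between the two changes by 0.3 kcal/mol, from +3.1 kcal/mol to +3.4 kcal/mol.

From 354 reactions of this class 381 pairs were formed and counted: one reaction energy shifts by 2.3 kcal/mol and a pair's difference by 0.3 kcal/mol (median sizes); in eight pairs out of ten the difference changes by 0.5 kcal/mol at most; of 298 pairs with a lower member in the gas phase, that member is still the lower in the conductor-like model of toluene in 288, the other one in none, and the call is too close in 10; that count includes this pair.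

Given a further pair from this class, the difference in the conductor-like model of toluene can be put equal to the one in the gas phase, a rule that is off by 0.5 kcal/mol or less eight times out of ten; the ranking is kept in 288 of 298 ranked pairs; the 0.3 kcal/mol of a difference compares with 2.3 kcal/mol for a reaction energy on its own: at least double; the 0.5 kcal/mol reflects how the differences scatter, not how accurate the continuum model is.

Carried over unchanged, this pair's difference would be off by 0.3 kcal/mol, within the 0.5 kcal/mol allowed; the trifluoromethyl member stays the lower member, in the gas phase and in the conductor-like model of toluene.

How often such an estimate holds was counted on some computed cases of the class; for further cases it may hold less often.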